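`CC(C)(C)[N:4]=[N+:7]=[N-:3].C[C:5]#[C:1]Br>>CC(C)(C)[n:4]1[n:7][n:3][c:1](Br)[c:5]1C`

`COC[N:4]=[N+:7]=[N-:3].C[C:5]#[C:1]Br>>COC[n:4]1[n:7][n:3][c:1](Br)[c:5]1C`

One class holds both reactions shown: taken from left to right as drawn, either one is a 1,3-dipolar cycloaddition of an azide to an alkyne.

Same in both reactions: the alkyne on the left-hand side, with a methyl group on C5 and bromine on C1, and the azide chain of N4, N7 and N3. The left-hand side of each is two separate molecules, that alkyne and one organic azide, with a positive formal charge on N7 and a negative one on N3. The right-hand side of each is one neutral molecule, a triazole whose five-membered ring runs N4, N7, N3, C1, C5. Two bonds form, the same two in both members: N4-C5 and N3-C1. Every atom of the left-hand side stands on the right-hand side, and no pair of bonded atoms is parted. What's gone is the drawn triple bond between C5 and C1, the drawn double bonds along the azide chain, and both formal charges. The one changed group sits on N4, which is itself an atom whose bonds change, and it stays on N4 on both sides. On the right, that puts it on a ring atom, next to C5 with its methyl group. In the tert-butyl member, N4 carries a carbon bearing three methyl groups; in the methoxymethyl member, N4 carries a methylene bearing a methoxy oxygen.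

The four reaction energies are electronic energies, computed at B3LYP-D3(BJ)/def2-SVP; right-hand side less left-hand side, taken between the separate, relaxed molecules of the two sides: that is either member's reaction energy; reaction energies are ranked with their signs, the more negative being the lower, and not ranked at 1.0 kcal/mol or less apart; the same structures, those optimised in the gas phase, are used in both media. In the gas phase, -73.6 kcal/mol is computed as the reaction energy of the tert-butyl member, -77.6 kcal/mol as that of the methoxymethyl member, so that the methoxymethyl member lies 4.0 kcal/mol lower. The tert-butyl member has a reaction energy of -74.8 kcal/mol in a conductor-like polarizable continuum model of toluene, the methoxymethyl member one of -78.6 kcal/mol; the methoxymethyl member's reaction energy is the lower of the two, by 3.8 kcal/mol. The difference, the methoxymethyl member's reaction energy less the tert-butyl member's, is itself a reaction energy: that of a formal exchange, the methoxymethyl member's reaction run forwards and the tert-butyl member's run backwards. Putting the conductor-like model of toluene in place of the gas phase shifts the tert-butyl member's reaction energy by -1.2 kcal/mol and the methoxymethyl member's by -1.0 kcal/mol; the difference between the two changes by 0.2 kcal/mol, from -4.0 kcal/mol to -3.8 kcal/mol. For 420 pairs from 327 reactions of the class, the median sizes are 0.6 kcal/mol for the shift of a reaction energy and 0.2 kcal/mol for the change of a difference; in eight pairs out of ten the change stays at 0.6 kcal/mol or less; ranking is possible in the gas phase for 264 pairs: in the conductor-like model of toluene the ranking comes out the same in 237, opposite in none, too close to call in 27; this pair is part of that count. In the case of one more pair from this class, the difference in the gas phase serves as the estimate in the conductor-like model of toluene, to within 0.6 kcal/mol eight times out of ten; the ranking is kept in 237 of 264 ranked pairs; single reaction energies are shifted at least twice as much, 0.6 kcal/mol against 0.2 kcal/mol in the median; the accuracy of the continuum model is not what these counts test. This pair: a change of 0.2 kcal/mol in the difference, within the 0.6 kcal/mol that covers eight pairs in ten; and the methoxymethyl member keeps the lower reaction energy from the gas phase to the conductor-like model of toluene.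

How often such an estimate holds was counted on some computed cases of the class; for further cases it may hold less often.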